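In `CC(C)/[CH:6]=[S+:9]/[O-:1].C[C:2](C)=[CH:8]C(F)F>>CC(C)[C@H:6]1[S:9][O:1][C:2](C)(C)[C@H:8]1C(F)F`, an isopropyl group sits on C6 and O1 stands on S9, while on the alkene C2 carries two methyl groups and C8 carries a difluoromethyl group. The step drawn here, read from left to right, is a 1,3-dipolar cycloaddition of a sulfine (a thiocarbonyl oxide) to an alkene. The new bonds C6-C8 and O1-C2 close a five-membered ring in the product, and C8-C2 and C6-S9 each drop to a single bond.

From these structures the forecaster judged the sulfine a weak and soft dipole. It reasoned that the trisubstituted alkene was not activated. The forecaster expected a barrier above those of stronger dipoles. It thought the isopropyl group and the two methyl groups on C2 would push the barrier up further. Over the whole step the forecaster reasoned that two pi bonds were traded for two sigma bonds. It mistook the new carbon-carbon bond for a sulfur-carbon bond, and thought that bond and the new oxygen-carbon bond not especially strong. The step should therefore release energy, though not dramatically.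

What follows is electronic energy at ωB97M-V/def2-TZVP on geometries from B3LYP-D3(BJ)/def2-SVP in the gas phase wherever nothing else is named, with each barrier counted from the separated molecules. The calculation gives a 16.1 kcal/mol barrier in electronic energy above the separated molecules at ωB97M-V/def2-TZVP//B3LYP-D3(BJ)/def2-SVP in the gas phase. On the height of this barrier, the blind forecast of 22.0 kcal/mol for the barrier in electronic energy above the separated molecules at ωB97M-V/def2-TZVP//B3LYP-D3(BJ)/def2-SVP in the gas phase lies 5.9 kcal/mol over the calculated value.

The first correction brings a 17.6 kcal/mol barrier in electronic energy with zero-point energy above the separated molecules at ωB97M-V/def2-TZVP//B3LYP-D3(BJ)/def2-SVP in the gas phase. Next comes a 16.8 kcal/mol barrier in enthalpy above the separated molecules at ωB97M-V/def2-TZVP//B3LYP-D3(BJ)/def2-SVP in the gas phase. The quantity that enters a rate expression is the difference between the saddle point and the separated reactants at a given temperature and standard state. For this quantity the saddle point stands at a 32.1 kcal/mol barrier in free energy (harmonic, 1 atm) above the separated molecules at ωB97M-V/def2-TZVP//B3LYP-D3(BJ)/def2-SVP in the gas phase. Another treatment of the low modes yields a 32.3 kcal/mol barrier in free energy (low modes after Grimme, 1 atm) above the separated molecules at ωB97M-V/def2-TZVP//B3LYP-D3(BJ)/def2-SVP in the gas phase. The standard state comes next, with a 30.4 kcal/mol barrier in free energy (low modes after Grimme, 1 M) above the separated molecules at ωB97M-V/def2-TZVP//B3LYP-D3(BJ)/def2-SVP in the gas phase and, for the harmonic case, a 30.3 kcal/mol barrier in free energy (harmonic, 1 M) above the separated molecules at ωB97M-V/def2-TZVP//B3LYP-D3(BJ)/def2-SVP in the gas phase.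

On the geometries optimised at B3LYP-D3(BJ)/def2-SVP, the saddle point's and those of the minima on both sides, the barrier in electronic energy above the separated molecules in the gas phase comes to 3.6 kcal/mol at B3LYP-D3(BJ)/def2-SVP, 4.6 kcal/mol at B3LYP-D3(BJ)/6-31G(d), 9.1 kcal/mol at ωB97X-D/def2-SVP, 20.1 kcal/mol at ωB97X-D/def2-TZVP and 16.1 kcal/mol at ωB97M-V/def2-TZVP. Within this series, going from B3LYP-D3(BJ)/def2-SVP to B3LYP-D3(BJ)/6-31G(d)//B3LYP-D3(BJ)/def2-SVP, in electronic energy in the gas phase, moves the barrier, counted from the separated molecules, by 1.0 kcal/mol, which counts as about the same. Likewise, going from B3LYP-D3(BJ)/def2-SVP to ωB97X-D/def2-SVP//B3LYP-D3(BJ)/def2-SVP, in electronic energy in the gas phase, raises the barrier, counted from the separated molecules, by 5.5 kcal/mol, and going from B3LYP-D3(BJ)/def2-SVP to ωB97X-D/def2-TZVP//B3LYP-D3(BJ)/def2-SVP, in electronic energy in the gas phase, raises the barrier, counted from the separated molecules, by 16.4 kcal/mol.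

Solvent models come last. Here going from the gas phase to a conductor-like polarizable continuum model of toluene at B3LYP-D3(BJ)/def2-SVP, in electronic energy, raises the barrier, counted from the separated molecules, by 2.0 kcal/mol, and going from the gas phase to the SMD (solvation model based on density) continuum model of toluene at B3LYP-D3(BJ)/def2-SVP, in electronic energy, raises the barrier, counted from the separated molecules, by 2.7 kcal/mol. In the same way, going from the gas phase to a conductor-like polarizable continuum model of acetonitrile at B3LYP-D3(BJ)/def2-SVP, in electronic energy, raises the barrier, counted from the separated molecules, by 3.8 kcal/mol, and going from the gas phase to the SMD (solvation model based on density) continuum model of acetonitrile at B3LYP-D3(BJ)/def2-SVP, in electronic energy, raises the barrier, counted from the separated molecules, by 3.8 kcal/mol.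

The step ends in the ring `CC(C)[C@H]1SOC(C)(C)[C@H]1C(F)F`. The path ends with a reaction energy of -32.3 kcal/mol in electronic energy between the minima at the two ends of the path at B3LYP-D3(BJ)/def2-SVP in the gas phase. The step shows a reaction energy of -27.4 kcal/mol in electronic energy between the minima at the two ends of the path at ωB97M-V/def2-TZVP//B3LYP-D3(BJ)/def2-SVP in the gas phase. The molecules show a reaction energy of -34.5 kcal/mol in electronic energy between the separate, relaxed molecules of the two sides at ωB97M-V/def2-TZVP//B3LYP-D3(BJ)/def2-SVP in the gas phase. The blind forecast of -28.0 kcal/mol for the reaction energy in electronic energy between the separate, relaxed molecules of the two sides at ωB97M-V/def2-TZVP//B3LYP-D3(BJ)/def2-SVP in the gas phase lies 6.5 kcal/mol over the calculated value.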